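Start with what sits on the reacting carbons. In `Cl[C:1]1=[CH:2][CH:9]=[CH:3]CC1` two conjugated double bonds lie inside a six-membered ring. One end of that unit, C1, carries the chlorine; the other end, C3, carries a hydrogen, and both ends are tied back to each other through two ring methylene groups. In `COC(=O)[CH:5]=[CH2:7]` the alkene carbon C5 bears the methyl ester group, while C7 is a plain methylene end.

The product `COC(=O)[C@@H:5]1[C@@:1]2(Cl)CC[C@H:3]([CH:9]=[CH:2]2)[CH2:7]1` tells which ends meet. C1-C5 forms, so the chlorine-bearing carbon ends up next to the ester-bearing carbon, and C3-C7 forms at the unsubstituted ends. C1-C2 drops to a single bond, C9-C3 drops to a single bond and C5-C7 drops to a single bond, while C2-C9 rises to a double bond. The result is a bicyclic skeleton with the chlorine at a bridgehead. At the saddle point the reacting atoms form a ring of six atoms, with the endo arrangement and the ester carbonyl group s-cis to the C5-C7 double bond.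

How high is the hill, and how does that number depend on the level chosen to evaluate it? A word on conventions before any energy: the level is B3LYP-D3(BJ)/def2-SVP in the gas phase and the energies are given in electronic energy, unless something else is named; a barrier is counted from the separated molecules. The saddle point and the minima on both sides were optimised there, and every other level is a single point on those structures.

The shifts come ahead of the barriers. Staying with the same family name, going from B3LYP-D3(BJ)/def2-SVP to B3LYP/6-31G(d)//B3LYP-D3(BJ)/def2-SVP, in electronic energy in the gas phase, raises the barrier, counted from the separated molecules, by 12.9 kcal/mol. Turning to the next family, going from B3LYP-D3(BJ)/def2-SVP to ωB97X-D/def2-SVP//B3LYP-D3(BJ)/def2-SVP, in electronic energy in the gas phase, raises the barrier, counted from the separated molecules, by 5.5 kcal/mol. With another basis set, going from B3LYP-D3(BJ)/def2-SVP to ωB97X-D/6-311+G(d,p)//B3LYP-D3(BJ)/def2-SVP, in electronic energy in the gas phase, raises the barrier, counted from the separated molecules, by 7.9 kcal/mol. Finally, going from B3LYP-D3(BJ)/def2-SVP to ωB97M-V/def2-TZVP//B3LYP-D3(BJ)/def2-SVP, in electronic energy in the gas phase, raises the barrier, counted from the separated molecules, by 7.9 kcal/mol.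

Now the barriers themselves. The geometry's own level yields a 9.2 kcal/mol barrier in electronic energy above the separated molecules at B3LYP-D3(BJ)/def2-SVP in the gas phase. The single points then give a 22.1 kcal/mol barrier in electronic energy above the separated molecules at B3LYP/6-31G(d)//B3LYP-D3(BJ)/def2-SVP in the gas phase. Next stands a 14.7 kcal/mol barrier in electronic energy above the separated molecules at ωB97X-D/def2-SVP//B3LYP-D3(BJ)/def2-SVP in the gas phase. After it the computed value is a 17.1 kcal/mol barrier in electronic energy above the separated molecules at ωB97X-D/6-311+G(d,p)//B3LYP-D3(BJ)/def2-SVP in the gas phase. The closing entry is a 17.1 kcal/mol barrier in electronic energy above the separated molecules at ωB97M-V/def2-TZVP//B3LYP-D3(BJ)/def2-SVP in the gas phase.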